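How far along its path does the saddle point of this step lie, and where does that stand among the steps of its class? The groups at the reacting atoms can be read off the reaction as drawn, `O=c1o[cH:1][cH:3][cH:2][cH:7]1.C[C:9](C)=[CH:5]Cl>>C[C:9]1(C)[C@H:7]2C(=O)O[C@H:1]([CH:3]=[CH:2]2)[C@@H:5]1Cl`. C1 bears one hydrogen and is bonded to the ring oxygen. C7 bears one hydrogen and is bonded to the carbonyl carbon. C3 and C2 each bear one hydrogen and stand between C1 and C7. On the other partner, C9 bears two methyl groups and C5 bears one chlorine and one hydrogen.

As drawn, from left to right, this step is a Diels-Alder reaction of a 2-pyrone with an alkene.

The pyrone `O=c1[cH:7][cH:2][cH:3][cH:1]o1` has the ring oxygen and the carbonyl carbon side by side in its ring, and its carbonyl oxygen stands outside the ring. Read around the ring from C1, the atoms run C1, C3, C2, C7, then the carbonyl carbon, then the ring oxygen and back to C1. In a drawing with localised bonds, C3-C1 and C7-C2 are the double bonds of the ring, and C2-C3 is the single bond between them. The alkene `C[C:9](C)=[CH:5]Cl` has its double bond at C9-C5.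

Two bonds form. C7-C9 joins the ring carbon next to the carbonyl carbon to the carbon with the two methyl groups. C1-C5 joins the ring carbon next to the ring oxygen to the carbon with the chlorine. No bond breaks. C9-C5 drops to a single bond. C7-C2 drops to a single bond, and C3-C1 drops to a single bond as well. C2-C3 rises to a double bond.

In the product `C[C:9]1(C)[C@@H:7]2[CH:2]=[CH:3][C@@H:1](OC2=O)[C@@H:5]1Cl`, C1 and C7 are bridgeheads joined by three bridges. One bridge is C3 and C2 with their double bond, one is C5 and C9, and one is the ring oxygen with the carbonyl carbon. The chlorine stays on C5 and the two methyl groups stay on C9. The carbonyl group and the ring oxygen keep their bonds to each other.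

How far have C7-C9 and C1-C5 come at the saddle point?

At B3LYP-D3(BJ)/def2-SVP in the gas phase: electronic energies, counted from the complex of the two partners; a bond's progress is the share made of its change in Wiberg bond order between the path's two ends. The step has a barrier of 28.7 kcal/mol and a reaction energy of -12.2 kcal/mol. The saddle point has C7-C9 at 2.38 Å (bond order 0.31) and C1-C5 at 2.08 Å (bond order 0.45). On the mean the two forming bonds have come 40% of their way at the saddle point; the 181 steps of its class computed alike show a median of 40%, eight of ten between 37% and 43%: this step lies inside that span. Halved at the median of their reaction energies, -14.4 kcal/mol, these steps show a median of 40% at the saddle points of the more downhill half and of 41% in the other half: within a point of each other: in this class the two halves do not part; this step is of the less downhill half. Three classes computed alike, in the order of their median reaction energies, each with that median and with the median of how far the bonds have come at its saddle points: a 1,5-electrocyclisation of an N-vinyl nitrile imine, 108 steps: -39.9 kcal/mol, 26%; this step's class, 181 steps: -14.4 kcal/mol, 40%; a 1,5-shift of a silyl group between the two oxygens of a silyl enol ether of a 1,3-dicarbonyl compound, 49 steps: +0.7 kcal/mol, 50%. Eight of ten or more of the steps of this step's class keep within 3 points of its median; allow for as much on a next step of the class. With the geometries unchanged, a better level, ωB97M-V/def2-TZVP, gives this step a reaction energy of -20.4 kcal/mol. At ωB97M-V/def2-TZVP the median reaction energy for this step's class would be about -21 kcal/mol in place of -14.4 kcal/mol. At ωB97M-V/def2-TZVP the median reaction energy for the 1,5-electrocyclisation of an N-vinyl nitrile imine would be about -51 kcal/mol in place of -39.9 kcal/mol.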